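Before anything is claimed, what is on the page? The reactant `CO[C:9]1=[CH:8][C@H:3](OC(C)=O)[C:6]1=O` is a four-membered ring. C6 is the carbonyl carbon. C9 carries the methoxy group and is double-bonded to C8, which bears one hydrogen. C3 is the stereocentre: it carries one hydrogen and the acetoxy group, and its bond to C6 closes the ring.

What has to change? C6-C3 breaks, C9-C8 drops to a single bond, C8-C3 rises to a double bond and C6-C9 rises to a double bond. The ring is gone, and a ketene stands at the end of an open chain. Two paths leave this one reactant, and the same bonds change on both: `CO[C:9]1=[CH:8][C@H:3](OC(C)=O)[C:6]1=O>>CO[C:9](/[CH:8]=[CH:3]/OC(C)=O)=[C:6]=O` is the E-alkene path and `CO[C:9]1=[CH:8][C@H:3](OC(C)=O)[C:6]1=O>>CO[C:9](/[CH:8]=[CH:3]\OC(C)=O)=[C:6]=O` is the Z-alkene path. What separates them in the drawings? The acetoxy group ends trans to C9 across C8-C3 in the first product and cis to C9 in the second.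

What could be said before any calculation? The forecaster reasoned that the two paths would differ only in the direction of rotation at C3. The forecaster pictured the acetoxy group turning outward on the way to the E-alkene and inward on the way to the Z-alkene. The forecaster argued that the lone pairs of the acetoxy oxygen would mix repulsively with the breaking bond on inward rotation. The forecaster expected that outward rotation would let those lone pairs interact favourably with the emerging electron-poor lobe. An inward acetoxy group would also come close to the ketene carbon and, the forecaster mistakenly thought, to the methoxy group on C9, which in fact lies across the ring from C3 and points away. The forecaster judged that both effects would point the same way and that the E-alkene path would have the lower barrier. The forecaster guessed a figure for that gap as well.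

Energies need a footing first: what follows is electronic energy at ωB97M-V/def2-TZVP on geometries from B3LYP-D3(BJ)/def2-SVP in the gas phase wherever nothing else is named, with each barrier counted from the reactant at its lowest located minimum. On the ordering of the two barriers, the blind forecast that the E-alkene path would have the lower barrier holds: the barrier in electronic energy above the reactant at its lowest located minimum at ωB97M-V/def2-TZVP//B3LYP-D3(BJ)/def2-SVP in the gas phase on the Z-alkene path, 42.0 kcal/mol, is higher than that on the E-alkene path, 31.0 kcal/mol. The blind forecast of 4.5 kcal/mol for the gap by which the E-alkene path would lie below the other, both barriers taken in electronic energy above the reactant at its lowest located minimum at ωB97M-V/def2-TZVP//B3LYP-D3(BJ)/def2-SVP in the gas phase, came out 6.5 kcal/mol too small.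

What can be stated between the two paths, and by what margin? The E-alkene path is favoured over the Z-alkene path, of the paths computed. In the calculation, the barrier in electronic energy above the reactant at its lowest located minimum at ωB97M-V/def2-TZVP//B3LYP-D3(BJ)/def2-SVP in the gas phase of the Z-alkene path lies 11.0 kcal/mol above that of the E-alkene path.

Do the two ends of the step differ as well? Set side by side, the reaction energy in electronic energy between the separate, relaxed molecules of the two sides at ωB97M-V/def2-TZVP//B3LYP-D3(BJ)/def2-SVP in the gas phase on the Z-alkene path, 10.5 kcal/mol, is lower than that on the E-alkene path, 13.1 kcal/mol.

And the transition states themselves? Bond orders are Wiberg bond orders in the IAO basis, at B3LYP-D3(BJ)/def2-SVP. How far has the ring bond gone at each? For the breaking bond, the share of its change in bond order that C6-C3 has made at the E-alkene transition state, 63%, and that at the Z-alkene transition state, 66%, are about the same. The transition state is late in both paths.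

A sceptic still asks what the two barriers look like with the method that supplied the geometries. The barrier in electronic energy above the reactant at its lowest located minimum at B3LYP-D3(BJ)/def2-SVP in the gas phase on the Z-alkene path, 37.4 kcal/mol, is higher than that on the E-alkene path, 26.5 kcal/mol.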